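`N[CH:4](C[CH:5]=[O:9])[OH:6]`

A: Start with the bonds. C4-H4 breaks and C5-H4 forms, so the hydrogen on the carbinol carbon passes to the aldehyde carbon. O6-H6 breaks and O9-H6 forms, so the hydroxyl hydrogen passes to the aldehyde oxygen. Two hydrogens leave one end of `N[CH:4]([OH:6])C[CH:5]=[O:9]` and arrive at the other end.

B: And the two carbon-oxygen bonds?

A: C4-O6 rises to a double bond. C5-O9 drops to a single bond. The product is `NC(=O)CCO`, with an amide group where the amino alcohol carbon was and a primary alcohol where the aldehyde was.

B: C4 and C5 are joined through one methylene carbon. What shape do the reacting atoms take at the saddle point?

A: They form a ring of six atoms there: C4, H4, C5, O9, H6 and O6.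

B: Then the open questions. How high is the barrier for moving both hydrogens across that ring? And how does the number depend on the level at which the energy is evaluated?

A: Conventions before any energy: the level is B3LYP-D3(BJ)/def2-SVP in the gas phase and the energies are given in electronic energy, unless something else is named; a barrier is counted from the minimum at the reactant end of the path. The saddle point and the minima on both sides were optimised at that level, and every other level is a single point on those geometries.

B: Begin with the level of the geometries, then.

A: There the calculation finds a barrier in electronic energy above the minimum at the reactant end of the path at B3LYP-D3(BJ)/def2-SVP in the gas phase that comes to 42.5 kcal/mol. The step ends with a reaction energy of -23.8 kcal/mol in electronic energy between the minima at the two ends of the path at B3LYP-D3(BJ)/def2-SVP in the gas phase.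

B: Next the level of the same name with the D3 term left out.

A: For the climb this gives a barrier in electronic energy above the minimum at the reactant end of the path at B3LYP/def2-SVP//B3LYP-D3(BJ)/def2-SVP in the gas phase that comes to 43.5 kcal/mol. As for the shift, in electronic energy in the gas phase, the change from B3LYP-D3(BJ)/def2-SVP to B3LYP/def2-SVP//B3LYP-D3(BJ)/def2-SVP moves the barrier, counted from the minimum at the reactant end of the path, by 1.0 kcal/mol, which counts as about the same. The two minima are separated by a reaction energy of -23.9 kcal/mol in electronic energy between the minima at the two ends of the path at B3LYP/def2-SVP//B3LYP-D3(BJ)/def2-SVP in the gas phase.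

B: What does the remaining level return?

A: The single points there yield a barrier in electronic energy above the minimum at the reactant end of the path at M06-2X/def2-TZVP//B3LYP-D3(BJ)/def2-SVP in the gas phase that comes to 48.7 kcal/mol. Alongside it stands a reaction energy of -21.9 kcal/mol in electronic energy between the minima at the two ends of the path at M06-2X/def2-TZVP//B3LYP-D3(BJ)/def2-SVP in the gas phase.

B: And the shift against the level of the geometries?

A: In electronic energy in the gas phase, the change from B3LYP-D3(BJ)/def2-SVP to M06-2X/def2-TZVP//B3LYP-D3(BJ)/def2-SVP raises the barrier, counted from the minimum at the reactant end of the path, by 6.2 kcal/mol.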